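The bonds at stake in `N#C[C:9]1(C#N)[CH2:4][N:2]1c1ccco1>>N#C[C-:9](C#N)[N+:2](c1ccco1)=[CH2:4]` are C9-C4, which breaks, and N2-C4, which rises to a double bond. Read on the left, the reactant `N#C[C:9]1(C#N)[CH2:4][N:2]1c1ccco1` is an aziridine, a three-membered ring of N2, C4 and C9. N2 carries a furan ring, joined through the ring carbon next to the furan oxygen. C4 is a methylene carbon with its two hydrogens. C9 bears two cyano groups. Read on the right, the product `[CH2:4]=[N+:2](c1ccco1)[C-:9](C#N)C#N` has its ring open: N2, C4 and C9 now form a chain running from C4 through N2 to C9. C4 stands as a methylene end doubly bonded to N2, which keeps its furan ring and its single bond to C9. C9 keeps both cyano groups. The formal charges come from a count of bonds. N2 has three bonds in the ring and four in the product, counting the double bond as two, and it is drawn with a formal plus charge. C9 has four bonds in the ring and three in the product, and it is drawn with a formal minus charge. C4 has four bonds on either side, counted the same way. The two formal charges cancel, so the product is neutral overall, like the reactant, and they stand on neighbouring atoms joined by the bond that survives. The furan ring and the cyano groups are drawn alike on both sides and no atom enters or leaves, so this is an isomerisation whose whole change lies at the three ring atoms. The drawing fixes the connectivity at both ends of the path; the height of the barrier between them has to come from the calculation.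

Energies are electronic, at B3LYP-D3(BJ)/def2-SVP; the barrier is counted from the minimum at the reactant end of the path; each number in a solvent rests on single points at the gas-phase geometries and is set against the gas phase; 0.5 kcal/mol or less counts as about the same. The bond that must open is C9-C4, between the methylene carbon and the carbon bearing the cyano groups. For that opening the calculation finds a barrier of 26.7 kcal/mol in the gas phase. In acetonitrile the conductor-like model lowers the barrier by 2.6 kcal/mol and SMD lowers it by 2.5 kcal/mol. In toluene the conductor-like model lowers the barrier by 1.3 kcal/mol and SMD lowers it by 1.4 kcal/mol. Of the two solvents in the conductor-like model, acetonitrile gives the lower barrier, by 1.3 kcal/mol. By charge is meant the IAO charge. The labelled atoms are N2, C4 and C9, the atoms of the ring in the reactant as drawn, and at them C9-C4 breaks and N2-C4 rises to a double bond. At the transition state the labelled atoms bear 0.16 e less charge, signs aside, than at the reactant end of the path. In every 100 steps computed alike whose labelled atoms bear over 0.10 e less charge, signs aside, at the transition state, acetonitrile in the conductor-like model lowers the barrier in 31, raises it in 34 and leaves it about the same in 35: this step belongs to the 31 with the lower barrier; in SMD acetonitrile lowers this step's barrier. This step's gas-phase barrier is better taken from ωB97M-V/def2-TZVP, which on the same geometries gives 34.5 kcal/mol.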